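Which bonds have to be made and broken among the labelled atoms of `[N-:8]=[N+:1]=[O:4].COC(=O)[C:6]1=[CH:5]C(=O)C=CC1=O>>COC(=O)[C@:6]12C(=O)C=CC(=O)[C@H:5]1[N:8]=[N:1][O:4]2`? The step drawn here, read from left to right, is a 1,3-dipolar cycloaddition of nitrous oxide to an alkene.

Two bonds form: O4-C6 and N8-C5. Nothing is drawn as breaking outright. O4-N1 drops to a single bond, and C6-C5 drops to a single bond.

Which molecule supplies which atoms? Nitrous oxide, `[N-:8]=[N+:1]=[O:4]`, is an open chain of three atoms, N8, N1 and O4, with the negative formal charge drawn on N8 and the positive one on N1. Its two ends, N8 and O4, are the atoms that take up the new bonds. The partner, `COC(=O)[C:6]1=[CH:5]C(=O)C=CC1=O`, is a benzoquinone: a six-membered carbon ring with two ketone groups and two carbon-carbon double bonds. The double bond that reacts is the one between C6 and C5.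

What sits at the two reacting carbons? C6 carries the methyl ester group and is bonded to one ketone carbon of the ring. C5 carries a hydrogen and is bonded to the other ketone carbon. The step as drawn joins O4 to the ester-bearing C6 and N8 to the hydrogen-bearing C5.

What shape do the reacting atoms take at the saddle point? There O4, N1, N8, C5 and C6 make up a ring of five atoms.

What is new in the product, `COC(=O)[C@@:6]12[O:4][N:1]=[N:8][C@@H:5]1C(=O)C=CC2=O`? It holds a five-membered ring that shares C5 and C6 with the six-membered ring. C6 now bears O4 as well as the methyl ester group, and C5 bears N8 as well as its hydrogen. The formal charges are gone.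

Counted from the separated molecules: electronic energies, gas phase, geometries from B3LYP-D3(BJ)/def2-SVP throughout. +4.3 kcal/mol: by so much this step's barrier moves from B3LYP-D3(BJ)/def2-SVP, 26.2 kcal/mol, to B3LYP-D3(BJ)/def2-TZVP, 30.5 kcal/mol. That move has a median of +3.5 kcal/mol in its class (75 steps computed alike) and runs from +3.0 kcal/mol to +4.0 kcal/mol in eight of ten: this step lies over the upper end of that span. Add the class's median to a barrier at B3LYP-D3(BJ)/def2-SVP: in eight of ten or more of these steps the sum lay within 0.5 kcal/mol of the barrier at B3LYP-D3(BJ)/def2-TZVP; on a next step of the class allow for as much. This step's own sum, 29.7 kcal/mol, misses its barrier at B3LYP-D3(BJ)/def2-TZVP by 0.8 kcal/mol: more than the allowance; without the median added the miss is 4.3 kcal/mol; this step is itself among the 75 steps counted.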